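`CC(C)(C)Oc1ccc[c:2]([N:9]=[N+:6]=[N-:5])[n:8]1`

Reading the drawing: C2 of the pyridine ring carries the azide group, and N8, the ring nitrogen, sits right next to C2; the ring carbon on the other side of N8 carries the tert-butoxy group. Left to right: `CC(C)(C)Oc1ccc[c:2]([N:9]=[N+:6]=[N-:5])[n:8]1>>CC(C)(C)Oc1ccc[c:2]2[n:9][n:6][n:5][n:8]12`. The step drawn here, read from left to right, is an azide-tetrazole ring closure. The azide chain runs from C2 through N9 and N6 to N5, its terminal nitrogen. N6 carries a formal positive charge and N5 a formal negative charge. One bond forms: N8-N5, between the ring nitrogen and the terminal azide nitrogen. The product is an isomer of the reactant and is drawn with no formal charges. N8 has two ring neighbours in the reactant and three in the product. The new ring has five atoms, C2, N9, N6, N5 and N8, and shares C2 and N8 with the six-membered ring. C2-N9, drawn single in the azide, gains double-bond character in the new ring. A barrier is counted from the reactant at its lowest located minimum; a solvent model enters by single points alone, on the geometries optimised in the gas phase; all barriers rest on electronic energies from B3LYP-D3(BJ)/def2-SVP. This step's barrier stands at 25.1 kcal/mol in the gas phase and at 24.3 kcal/mol in a conductor-like polarizable continuum model of toluene; the shift with the change of medium is -0.8 kcal/mol. In the class as counted, 414 steps, the same change of medium shifts the barrier by -0.6 kcal/mol in the median, and by -0.9 kcal/mol to -0.2 kcal/mol in eight of ten; this step belongs to those counted and lies within that span. For a further step that belongs to this class, take 0.6 kcal/mol off the value in the gas phase, and the result estimates that step's barrier in the conductor-like model of toluene, plus or minus 0.4 kcal/mol, the farthest that the span runs from its median; the margin is on the shift alone, not on how true the continuum model is; at 0.4 kcal/mol the margin is over half of the median's 0.6 kcal/mol: the rule says which way the barrier shifts rather than how far. Worked through for this step, 25.1 kcal/mol less 0.6 kcal/mol equals 24.5 kcal/mol; the calculation in the conductor-like model of toluene gives 24.3 kcal/mol, a distance of 0.2 kcal/mol, inside the margin; had nothing been taken off, 0.8 kcal/mol would lie between the two.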